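`Cl/[CH:6]=[CH:9]/[CH:4]=[CH2:7].O=C/[CH:5]=[CH:1]/Cl>>O=C[C@@H:5]1[CH2:7][CH:4]=[CH:9][C@@H:6](Cl)[C@H:1]1Cl`

`Cl/[CH:6]=[CH:9]/[CH:4]=[CH2:7].CC/[CH:1]=[CH:5]/C=O>>CC[C@H:1]1[C@@H:6](Cl)[CH:9]=[CH:4][CH2:7][C@@H:5]1C=O`

The pair shown is made of two reactions of a single class: from left to right as drawn, a Diels-Alder reaction each time.

The two structures differ in a single group: the substituent on C1 is a chlorine atom in the chloro member and an ethyl group in the ethyl member. Two molecules stand on the left-hand side of each reaction. One is the same diene in both members, an open chain of four carbon atoms running C6, C9, C4, C7, with double bonds C9-C6 and C7-C4 and a chlorine atom on C6. The other is the dienophile, with its double bond C5-C1, a formyl group on C5 and the changed group on C1. The right-hand side holds one molecule, a ring of six carbon atoms running C5, C7, C4, C9, C6, C1. Two new bonds close this ring, C7-C5 and C6-C1. The bonds C9-C6, C7-C4 and C5-C1 each drop to a single bond, and C4-C9 rises to a double bond. The changed group sits directly on an atom whose bonds change. On the left-hand side it stands on a carbon of the double bond C5-C1. On the right-hand side it stands on the ring carbon joined to C5 and C6, at one end of the new bond C6-C1.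

One definition serves both members: right-hand side less left-hand side, taken between the separate, relaxed molecules of the two sides; neither the level nor the medium changes: each number is a reaction energy at B3LYP-D3(BJ)/def2-SVP in the gas phase; lower means further towards the negative; at 1.0 kcal/mol or less apart, two reaction energies are too close to call; the four numbers rest on the structures optimised at B3LYP-D3(BJ)/def2-SVP, on which the harmonic frequencies are computed at the same level; free energy is meant at 298.15 K, with each molecule as an ideal gas at 1 atm; both reactions join two molecules into one; the entropy lost with the free motion of two molecules enters only the free energy, with a plus sign.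

In electronic energy the reaction energy of the chloro member is -44.4 kcal/mol and that of the ethyl member -41.9 kcal/mol; the chloro member's reaction energy is the lower of the two, by 2.5 kcal/mol.

In free energy the chloro member shows a reaction energy of -25.4 kcal/mol, the ethyl member one of -22.5 kcal/mol: a difference of 2.9 kcal/mol, and the chloro member lies lower.

The ethyl member's reaction energy less the chloro member's equals the energy of an exchange on paper, in which the ethyl member's reaction runs forwards and the chloro member's backwards.

The step from electronic energy to free energy changes the reaction energy of the chloro member by +19.0 kcal/mol and that of the ethyl member by +19.4 kcal/mol; with its sign, the difference is +2.5 kcal/mol before and +2.9 kcal/mol after the change, 0.4 kcal/mol apart.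

Within the class (3,577 counted pairs from 3,821 reactions), a reaction energy shifts by 18.9 kcal/mol in the median, a difference by 0.4 kcal/mol (sizes only); eight in ten differences change by 0.8 kcal/mol at most; a lower member is named in electronic energy in 2,301 pairs; in free energy that member stays lower in 2,071, gives way in none, and the call is too close in 230; that count includes this pair.

Given a further pair from this class, take the difference as it stands in electronic energy and use that value in free energy: eight pairs out of ten stay within 0.8 kcal/mol; the ranking is kept in 2,071 of 2,301 ranked pairs; the 0.4 kcal/mol of a difference compares with 18.9 kcal/mol for a reaction energy on its own: at least double; the counts compare one setting with the other and give no verdict on the harmonic treatment.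

This pair's own difference changes by 0.4 kcal/mol between the two settings, within the rule's 0.8 kcal/mol; in electronic energy as in free energy, the lower reaction energy belongs to the chloro member.

How often such an estimate holds was counted on some computed cases of the class; for further cases it may hold less often.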